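In `c1ccc([C:1]#[N+:5][S-:6])cc1.CS[C:7]#[CH:9]>>CS[c:7]1[s:6][n:5][c:1](-c2ccccc2)[cH:9]1` the bonds to be made are C1-C9 and S6-C7. No bond is cut outright: every atom of both reactants ends up in the product. C1 carries the phenyl ring and is bonded to N5, which holds S6. C7 carries the methylthio group, and C9 carries its hydrogen. The two new bonds close a five-membered ring of C1, N5, S6, C7 and C9. As drawn, from left to right, this step is a 1,3-dipolar cycloaddition of a nitrile sulfide to an alkyne.

Where do the structures behind the energies come from? The saddle point and the minima on both sides were optimised at B3LYP-D3(BJ)/def2-SVP, and every other level in this account is a single point on those geometries.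

How high is the barrier at each level? The setting, unless another is named: electronic energy, B3LYP-D3(BJ)/def2-SVP, the gas phase, with a barrier measured from the separated molecules. Begin with the level of the geometries: the step has a barrier of 5.5 kcal/mol at B3LYP-D3(BJ)/def2-SVP in the gas phase, in electronic energy, above the separated molecules. A second basis set yields a barrier of 5.7 kcal/mol at B3LYP-D3(BJ)/6-31G(d)//B3LYP-D3(BJ)/def2-SVP in the gas phase, in electronic energy, above the separated molecules. A third basis set yields a barrier of 7.7 kcal/mol at B3LYP-D3(BJ)/def2-TZVP//B3LYP-D3(BJ)/def2-SVP in the gas phase, in electronic energy, above the separated molecules. Turning to another functional, the calculation gives a barrier of 10.1 kcal/mol at M06-2X/6-31G(d)//B3LYP-D3(BJ)/def2-SVP in the gas phase, in electronic energy, above the separated molecules. Two levels remain. One of them yields a barrier of 9.9 kcal/mol at ωB97X-D/def2-SVP//B3LYP-D3(BJ)/def2-SVP in the gas phase, in electronic energy, above the separated molecules. The other yields a barrier of 10.0 kcal/mol at ωB97M-V/def2-TZVP//B3LYP-D3(BJ)/def2-SVP in the gas phase, in electronic energy, above the separated molecules.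

What does the step release on the way from the two reactants to the ring? In the same order of levels, the step begins with a reaction energy of -81.2 kcal/mol at B3LYP-D3(BJ)/def2-SVP in the gas phase, in electronic energy, between the separate, relaxed molecules of the two sides. The second basis set yields a reaction energy of -81.6 kcal/mol at B3LYP-D3(BJ)/6-31G(d)//B3LYP-D3(BJ)/def2-SVP in the gas phase, in electronic energy, between the separate, relaxed molecules of the two sides. The third yields a reaction energy of -77.9 kcal/mol at B3LYP-D3(BJ)/def2-TZVP//B3LYP-D3(BJ)/def2-SVP in the gas phase, in electronic energy, between the separate, relaxed molecules of the two sides. The next functional yields a reaction energy of -83.1 kcal/mol at M06-2X/6-31G(d)//B3LYP-D3(BJ)/def2-SVP in the gas phase, in electronic energy, between the separate, relaxed molecules of the two sides. The remaining two levels yield a reaction energy of -86.6 kcal/mol at ωB97X-D/def2-SVP//B3LYP-D3(BJ)/def2-SVP in the gas phase, in electronic energy, between the separate, relaxed molecules of the two sides and a reaction energy of -86.5 kcal/mol at ωB97M-V/def2-TZVP//B3LYP-D3(BJ)/def2-SVP in the gas phase, in electronic energy, between the separate, relaxed molecules of the two sides.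

How far does each barrier stand from the one at the level of the geometries? Take the basis sets in turn. With B3LYP-D3(BJ)/def2-SVP as the reference, B3LYP-D3(BJ)/6-31G(d)//B3LYP-D3(BJ)/def2-SVP moves the barrier, counted from the separated molecules, by no more than 0.2 kcal/mol, in electronic energy in the gas phase: the two values count as about the same. Next comes the third basis set: with B3LYP-D3(BJ)/def2-SVP as the reference, B3LYP-D3(BJ)/def2-TZVP//B3LYP-D3(BJ)/def2-SVP gives a barrier, counted from the separated molecules, that is 2.2 kcal/mol higher, in electronic energy in the gas phase. The other functionals remain. For the next of them, with B3LYP-D3(BJ)/def2-SVP as the reference, M06-2X/6-31G(d)//B3LYP-D3(BJ)/def2-SVP gives a barrier, counted from the separated molecules, that is 4.6 kcal/mol higher, in electronic energy in the gas phase. Then, with B3LYP-D3(BJ)/def2-SVP as the reference, ωB97X-D/def2-SVP//B3LYP-D3(BJ)/def2-SVP gives a barrier, counted from the separated molecules, that is 4.4 kcal/mol higher, in electronic energy in the gas phase. For the remaining level, with B3LYP-D3(BJ)/def2-SVP as the reference, ωB97M-V/def2-TZVP//B3LYP-D3(BJ)/def2-SVP gives a barrier, counted from the separated molecules, that is 4.5 kcal/mol higher, in electronic energy in the gas phase.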